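Student: If a paper quotes one barrier for this cycloaddition, how much of that number belongs to the level at which it was obtained?

Tutor: Let us begin with the two molecules as drawn. The azide `[N-:8]=[N+:5]=[N:2]c1ccc(F)cc1` carries its chain of three nitrogen atoms on a benzene ring, with a fluorine atom at the position opposite. N2 is the nitrogen bonded to the ring, N5 is the middle one with the formal positive charge, and N8 is the terminal one with the formal negative charge. The alkene `[CH2:9]=[C:1](C)C` has two unlike ends. C1 bears both methyl groups, and C9 is a plain methylene end.

With labels the whole step is `Fc1ccc([N:2]=[N+:5]=[N-:8])cc1.C[C:1](C)=[CH2:9]>>C[C:1]1(C)[N:2](c2ccc(F)cc2)[N:5]=[N:8][CH2:9]1`. Two bonds form: N2-C1 forms, joining the aryl-bearing nitrogen to the carbon with the two methyl groups, and N8-C9 forms, joining the terminal nitrogen to the methylene end. C1-C9 drops to a single bond, and so does N2-N5. In the product `C[C:1]1(C)[CH2:9][N:8]=[N:5][N:2]1c1ccc(F)cc1` both formal charges are gone. At the saddle point the reacting atoms form a ring of five atoms: C1, N2, N5, N8 and C9.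

Now your question splits into smaller ones. How high is the barrier at the level where the geometries were found? What do the other levels give on those same structures, and which way does each shift go?

A convention comes before any energy: energies are given in electronic energy at B3LYP-D3(BJ)/def2-SVP in the gas phase, unless something else is named, and a barrier is counted from the separated molecules. The saddle point and the minima on both sides were optimised at that level, and every other level is a single point on those structures.

For the climb itself the calculation finds a barrier of 13.4 kcal/mol in electronic energy above the separated molecules at B3LYP-D3(BJ)/def2-SVP in the gas phase. The product side lies at a reaction energy in electronic energy between the separate, relaxed molecules of the two sides at B3LYP-D3(BJ)/def2-SVP in the gas phase that comes to -25.2 kcal/mol.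

Next, change the basis set alone. The outcome is a barrier of 11.5 kcal/mol in electronic energy above the separated molecules at B3LYP-D3(BJ)/6-31G(d)//B3LYP-D3(BJ)/def2-SVP in the gas phase. As for the shift, set against B3LYP-D3(BJ)/def2-SVP, B3LYP-D3(BJ)/6-31G(d)//B3LYP-D3(BJ)/def2-SVP lowers the barrier, counted from the separated molecules, by 1.9 kcal/mol, both in electronic energy in the gas phase. The same single points yield a reaction energy in electronic energy between the separate, relaxed molecules of the two sides at B3LYP-D3(BJ)/6-31G(d)//B3LYP-D3(BJ)/def2-SVP in the gas phase that comes to -27.6 kcal/mol.

Then return to the basis set of the geometries and take the other functional. Here the computed value is a barrier of 13.6 kcal/mol in electronic energy above the separated molecules at PBE0-D3(BJ)/def2-SVP//B3LYP-D3(BJ)/def2-SVP in the gas phase, and beside it stands a reaction energy in electronic energy between the separate, relaxed molecules of the two sides at PBE0-D3(BJ)/def2-SVP//B3LYP-D3(BJ)/def2-SVP in the gas phase that comes to -32.6 kcal/mol. For the barrier, set against B3LYP-D3(BJ)/def2-SVP, PBE0-D3(BJ)/def2-SVP//B3LYP-D3(BJ)/def2-SVP moves the barrier, counted from the separated molecules, by 0.2 kcal/mol, which counts as about the same, both in electronic energy in the gas phase.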